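Question: how high is the barrier of the step below, and on what does the quoted figure depend? Drawn out, the reaction is `O(c1cc(ccc1)[C:6]([C@H]1CN[C@H](C(=O)O)[C@H]1CC(O)=O)=[CH2:3])C.[CH:2]1CCCCC1>>O=C([C@H]1NC[C@H]([C:6](c2cc(ccc2)OC)[CH2:3][CH:2]2CCCCC2)[C@@H]1CC(=O)O)O`. C3 is a terminal methylene carbon, double-bonded to C6 and bearing only hydrogens. C6 carries a benzene ring with a methoxy group meta to it, and a five-membered nitrogen ring. That ring also bears a carboxylic acid group and an acetic acid arm. C2 is the radical carbon of the cyclohexyl radical, with a ring methylene group on either side of it. The new bond C3-C2 forms, C3-C6 drops to a single bond, and C6 is the radical carbon of the product. As drawn, the step is an attack of a carbon radical on the methylene carbon of a vinyl arene.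

How high is the saddle point of this step? To which kind of energy does a quoted figure belong, and from which zero is it counted?

In this answer, the scale is gas-phase electronic energy, from the isolated molecules, save where noted. The neural network potential OrbMol v2 produced the energies and coordinates.

The bare electronic energy comes first. The computation returns a 2.6 kcal/mol barrier above the isolated molecules, in electronic energy. Free energy is the next kind of energy on hand for this saddle point. The treatment of low modes after Grimme places the entropy of each vibration between that of a harmonic oscillator and that of a free rotor, closer to the rotor the softer the vibration, while zero-point energy and enthalpy stay harmonic. The barrier from the separated molecules rises by 14.2 kcal/mol when free energy (low modes after Grimme, 298 K, 1 atm) replaces electronic energy. The same saddle point carries a 16.8 kcal/mol barrier above the separated molecules, in free energy. The barrier belongs to one starting conformer.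

From where is the barrier counted, the isolated molecules or the pair that they form? From the complex of the two partners the electronic barrier is 4.9 kcal/mol higher than from the separated molecules. The saddle point then carries a 7.5 kcal/mol barrier above the complex of the two partners, in electronic energy. Beside it stands an 8.8 kcal/mol barrier above the complex of the two partners, in free energy.

The step has a reaction energy that comes to -28.7 kcal/mol between the two end minima (a count that starts at the reactant complex), in electronic energy. The potential imitates ωB97M-V/def2-TZVPD. The energy of the separated reactants was raised by four tenths of a kcal/mol, to agree with DFT on steps of this kind.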